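`c1cc([C@H:6]([CH3:5])[O:4][CH:3]=[O:2])co1`

What happens to this furan ester on its way to formic acid, and how high is the barrier?

Let us start with the drawing and with what sits around the reacting atoms. C6 carries the furan ring, the methyl carbon C5 and the ester oxygen O4. H5 is one of the hydrogens on C5. O4 is bonded to the formyl carbon C3, and C3 carries the carbonyl oxygen O2. The whole step is drawn as `c1cc([C@H:6]([CH3:5])[O:4][CH:3]=[O:2])co1>>c1cc([CH:6]=[CH2:5])co1.[O:4]=[CH:3][OH:2]`.

The step drawn here, read from left to right, is an ester pyrolysis (syn elimination of an acid from a carboxylic or carbonic ester).

Now read the drawing bond by bond. H5-O2 forms, and H5-C5 and C6-O4 break. C5-C6 gains double-bond character, O4-C3 rises to a double bond, and C3-O2 drops to a single bond. The reacting atoms form a ring of six atoms at the transition state.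

What might one guess from the structures alone? The forecaster reasoned that the furan ring would stabilise positive charge at C6 as C6-O4 stretched. The forecaster thought the hydrogen on the simple methyl carbon C5 would be unactivated, so that its transfer should lag. The forecaster expected O2 to be a modest base that would take H5 only once it carried some negative charge. C6-O4 should therefore change before H5-C5. The forecaster concluded that the path would run in one stage with a central transition state. The forecaster judged the barrier from secondary esters with an aryl-type group and expected it to lie somewhat lower than for a plain alkyl ester.

Now to the calculation. The level is B3LYP-D3(BJ)/def2-SVP in the gas phase and the energies are given in electronic energy, unless something else is named; a barrier is counted from the minimum at the reactant end of the path. Bond orders are Wiberg bond orders in the IAO basis and charges are IAO charges.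

Keep your eye on H5 between C5 and O2, and on O4 at C6. 52% into the stretch of the path in which the bonds change, the electronic energy at B3LYP-D3(BJ)/def2-SVP in the gas phase stands at 37.1 kcal/mol above the minimum at the reactant end of the path; H5-O2 is 1.64 Å long (bond order 0.12), H5-C5 is 1.13 Å long (0.76), C6-O4 is 2.12 Å long (0.42).

Where does the transition state lie? The transition state comes at 66% of the stretch of the path in which the bonds change. The blind forecast that the transition state would be central holds: judged by how far the bond changes have come at the transition state, 50% on average (under 40% early, over 60% late), the transition state is central; the per cent of the stretch says where it lies on the way, which is another measure.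

How high does that transition state stand? The calculation gives a 45.7 kcal/mol barrier in electronic energy above the minimum at the reactant end of the path at ωB97M-V/def2-TZVP//B3LYP-D3(BJ)/def2-SVP in the gas phase. Beside it stands a 40.3 kcal/mol barrier in electronic energy above the minimum at the reactant end of the path at B3LYP-D3(BJ)/def2-SVP in the gas phase. The blind forecast of 41.0 kcal/mol for the barrier in electronic energy above the minimum at the reactant end of the path at B3LYP-D3(BJ)/def2-SVP in the gas phase came out 0.7 kcal/mol too high, which counts as a hit.

Do the bonds change together or one after the other? C6-O4 reaches half of its change at 50% of the stretch of the path in which the bonds change, and H5-C5 reaches half of its change at 69% of that stretch. For the new bond, H5-O2 reaches half of its change at 70% of that stretch. Concerning the sequence of these bonds, the blind forecast that C6-O4 would change before H5-C5 along the path has the numbers leaning in its favour: they put C6-O4 ahead, though not by enough on every measure for a firm call. About the profile as a whole, the forecast that the path would run in one stage holds: the path has a single stage.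

Now go back to H5 and read its two bonds once more, with C6-O4 beside them. 100% into the stretch of the path in which the bonds change, the electronic energy at B3LYP-D3(BJ)/def2-SVP in the gas phase stands at 19.8 kcal/mol above the minimum at the reactant end of the path; H5-O2 is 0.99 Å long (bond order 0.74), H5-C5 is 1.80 Å long (0.08), C6-O4 is 2.41 Å long (0.03). At 100% of that stretch the path is not yet at its end: the energy there lies 11.1 kcal/mol above the minimum at the product end of the path. Last comes a reaction energy in electronic energy between the minima at the two ends of the path at B3LYP-D3(BJ)/def2-SVP in the gas phase that comes to 8.7 kcal/mol.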